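The forecaster could see the two ketenes, the product as drawn and the list of bonds that change, and it could see no number from the calculation. The reaction in front of it is `CC(C)=[C:6]=[O:4].C[C:5](Cl)=[C:8]=O>>CC(C)=[C:6]1[O:4][C:8](=O)[C@@:5]1(C)Cl`. The step drawn here, read from left to right, is a [2+2] cycloaddition of two ketenes to a 4-alkylidene beta-lactone (the diketene type). Partner A is `CC(C)=[C:6]=[O:4]`, which bears O4 and C6, and partner B is `C[C:5](Cl)=[C:8]=O`, which bears C5 and C8.

Read the drawings atom by atom. In partner A, C6 stands between O4 and the carbon carrying two methyl groups, with a double bond on each side. In partner B, C8 stands between C5 and its oxygen, again with a double bond on each side, and C5 carries a methyl group and a chlorine. The product as drawn holds a four-membered ring with one oxygen in it. To make that ring, C5-C6 forms and C8-O4 forms, while C5-C8 and C6-O4 each drop to a single bond. Outside the ring, C8 keeps its carbonyl oxygen and C6 keeps a double bond to the carbon with the two methyl groups. C5 ends up with four different neighbours: chlorine, methyl, C6 and C8.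

From these structures the forecaster reasoned that partner A would be electron-rich at O4. It reasoned that the chlorine would withdraw density and make C8 of partner B the most electrophilic site. The forecaster expected C8-O4 to be the bond well on its way at the transition state, and it expected C5-C6 to trail behind at a greater distance. The forecaster reasoned that joining two molecules would add a large entropy penalty on top of the electronic barrier, and it guessed its free-energy barrier on that footing. The forecaster pictured one bond fairly formed and the other still long, and it concluded that the transition state would be central.

How far apart are the atoms that must join? Start with C5-C6. The optimised structure has C5-C6 at 2.00 Å at the transition state. The forecast of 2.35 Å for C5-C6 was 0.35 Å too long. The other new bond is C8-O4, and the calculation has C8-O4 at 2.19 Å. The forecast of 1.85 Å for C8-O4 was 0.34 Å too short. For scale, the same path ends with C5-C6 at 1.51 Å at the product end of the path and C8-O4 at 1.38 Å.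

How much bonding has happened by then? The bond orders are of Wiberg's kind, in the IAO basis and the charges are IAO charges, at B3LYP-D3(BJ)/def2-SVP. The two new bonds stand at a bond order of 0.40 for C5-C6 at the transition state and a bond order of 0.17 for C8-O4. The two bonds that must end up single stand at a bond order of 1.30 for C5-C8 and a bond order of 1.52 for C6-O4. C5-C6 has covered 41% of the way to its product bond order, and C8-O4 has covered 17% of the way to its product bond order. The two forming bonds have made 29% of their change in bond order on average. The blind forecast that the transition state would be central does not hold: the saddle point is early. The path has a single stage, and along the path C8-O4 lags behind C5-C6.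

Does charge pass between the two molecules on the way? Partner A has taken up 0.25 e of charge at the transition state, and partner B has given up 0.25 e of charge at the transition state. The two carbons joined by the new carbon-carbon bond can be followed one at a time. C6 carries a charge of 0.39 e on C6 at the reactant end of the path and then a charge of 0.30 e on C6 at the transition state. C5 carries a charge of -0.19 e on C5 at the reactant end of the path and then a charge of -0.11 e on C5 at the transition state.

Now the energy. Energies are given in free energy (harmonic, 1 atm) at ωB97M-V/def2-TZVP//B3LYP-D3(BJ)/def2-SVP in the gas phase, unless something else is named, and a barrier is counted from the separated molecules. Each ketene has to be bent out of its relaxed shape to reach the crossing point, and that bending has a price. The electronic distortion energy of partner A at B3LYP-D3(BJ)/def2-SVP in the gas phase, 17.5 kcal/mol, is larger than that of partner B, 13.4 kcal/mol. Against that stands an electronic interaction energy of -12.8 kcal/mol between the two distorted partners at the transition state at B3LYP-D3(BJ)/def2-SVP in the gas phase. For the whole step, the calculation arrives at a reaction energy in free energy (harmonic, 1 atm) between the separate, relaxed molecules of the two sides at ωB97M-V/def2-TZVP//B3LYP-D3(BJ)/def2-SVP in the gas phase that comes to -22.9 kcal/mol. How high is the climb on the way there? On the electronic side there is a barrier in electronic energy above the separated molecules at B3LYP-D3(BJ)/def2-SVP in the gas phase that comes to 18.2 kcal/mol. Counting free energy, the calculation has a barrier in free energy (harmonic, 1 atm) above the separated molecules at ωB97M-V/def2-TZVP//B3LYP-D3(BJ)/def2-SVP in the gas phase that comes to 34.4 kcal/mol. The blind forecast of 27.0 kcal/mol for the barrier in free energy (harmonic, 1 atm) above the separated molecules at ωB97M-V/def2-TZVP//B3LYP-D3(BJ)/def2-SVP in the gas phase was 7.4 kcal/mol too low.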